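`[CH2:8]=[O+:2][O-:4].C[C:1]1=[CH:3]CCCC1=O>>C[C@@:1]12C(=O)CCC[C@@H:3]1[CH2:8][O:2][O:4]2`

`[CH2:8]=[O+:2][O-:4].O=C1CCC[CH:3]=[C:1]1Cl>>O=C1CCC[C@@H:3]2[CH2:8][O:2][O:4][C@:1]12Cl`

The pair shown is made of two reactions of a single class: each time, from left to right as drawn, a 1,3-dipolar cycloaddition of a carbonyl oxide to an alkene.

The methyl member and the chloro member have the same carbonyl oxide on the left-hand side: its carbon C8 is double-bonded to O2, which bears a positive formal charge and is bonded in turn to O4, which bears a negative one. Its partner on that side is a six-membered cyclic ketone with a double bond in the ring. That double bond joins C1 to C3, and C1 is also bonded to the carbonyl carbon. The right-hand side of each reaction is a single bicyclic molecule, in which a five-membered ring with two adjacent oxygen atoms is fused to the six-membered ketone ring. C1 and C3 are the two atoms that the rings share. Two bonds form: C8-C3 and O4-C1. C8-O2 drops to a single bond, C3-C1 drops to a single bond, and the formal charges on O2 and O4 are gone. The one changed group stands on C1, an atom whose bonds change: a methyl group in the methyl member, a chlorine atom in the chloro member. It stays on C1 on the right-hand side, where C1 also carries the new bond to O4.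

For both members the reaction energy is taken between the separate, relaxed molecules of the two sides, right-hand side less left-hand side; only the medium changes; the reaction energies stay electronic and at B3LYP-D3(BJ)/def2-SVP; lower means more negative or less positive, and a lower member is named only where the two differ by more than 1.0 kcal/mol; the structures of reactants and products were optimised once, in the gas phase, and both media use them. In the gas phase, -60.4 kcal/mol is computed as the reaction energy of the methyl member, -64.0 kcal/mol as that of the chloro member: a difference of 3.6 kcal/mol, and the chloro member lies lower. The reaction energies in a conductor-like polarizable continuum model of acetonitrile are -55.1 kcal/mol (the methyl member) and -58.7 kcal/mol (the chloro member); the chloro member's reaction energy is the lower of the two, by 3.6 kcal/mol. The chloro member's reaction energy less the methyl member's equals the energy of an exchange on paper, in which the chloro member's reaction runs forwards and the methyl member's backwards. As the medium changes, the methyl member's reaction energy shifts by +5.3 kcal/mol, the chloro member's by +5.3 kcal/mol: the difference stays at -3.6 kcal/mol, the same to the tenth. For this class the count runs over 196 pairs, which draw on 175 reactions: signs aside, the median is 4.6 kcal/mol for a reaction energy's shift and 0.6 kcal/mol for a difference's change, and 1.1 kcal/mol bounds the change in eight pairs out of ten; of 136 pairs with a lower member in the gas phase, that member is still the lower in the conductor-like model of acetonitrile in 127, the other one in none, and the call is too close in 9; the pairs counted for the class include this pair. In the case of one more pair from this class, carry the difference in the gas phase over unchanged; eight times out of ten the difference in the conductor-like model of acetonitrile lies within 1.1 kcal/mol of that; in 127 of the 136 ranked pairs the lower member stays the same; one reaction energy alone shifts by 4.6 kcal/mol in the median, at least double the 0.6 kcal/mol of a difference; the accuracy of the continuum model is not what these counts test. The rule holds exactly here: the difference is the same to the tenth at both settings; the chloro member stays the lower member, in the gas phase and in the conductor-like model of acetonitrile.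

How often such an estimate holds was counted on some computed cases of the class; for further cases it may hold less often.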